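I begin with the groups in `N#[C:7][NH:8]C/[CH:5]=[N:6]/O>>N#[C:7][N:6](O)[CH:5]1C[NH:8]1`. On the left I read `N#[C:7][NH:8]C/[CH:5]=[N:6]/O`. N8 carries one hydrogen, the cyano carbon C7 and a methylene carbon. That methylene carbon is joined to C5. C5 carries one hydrogen and is double-bonded to N6. N6 bears the hydroxyl group. So the cyano group sits on N8, and the hydroxyl group sits on N6, and one methylene carbon stands between N8 and C5.

On the right I read `N#[C:7][N:6](O)[CH:5]1C[NH:8]1`. I find a three-membered ring there. Its atoms are C5, N8 and the methylene carbon. N8 keeps its hydrogen. N6 holds three groups now: the hydroxyl group, the cyano carbon C7 and C5. C7 stays triply bonded to its own nitrogen on both sides. Both structures hold the same atoms, so this is a rearrangement of one molecule.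

I count the changes. N8-C5 forms and closes that ring. N6-C7 forms. N8-C7 breaks. C5-N6 drops to a single bond. At the transition state the reacting atoms form a ring of four atoms: N8, C7, N6 and C5.

From here on I need energies and bond orders. Barriers are counted from the minimum at the reactant end of the path; unless something else is named they are given in electronic energy, in the gas phase, at B3LYP-D3(BJ)/def2-SVP. Bond orders are Wiberg bond orders in the IAO basis. The atoms to watch are N8, C5, N6 and C7. In the calculation, 50% into the stretch of the path in which the bonds change, the electronic energy at B3LYP-D3(BJ)/def2-SVP in the gas phase stands at 82.4 kcal/mol above the minimum at the reactant end of the path; N8-C5 is 1.76 Å long (bond order 0.50), N6-C7 is 1.61 Å long (0.65), N8-C7 is 1.55 Å long (0.81).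

Where does the transition state lie? The transition state lies at 56% of the stretch of the path in which the bonds change. How do the bond changes place it? Judged by how far the bond changes have come, the transition state is central.

How high is that saddle point? The calculation gives a barrier in electronic energy above the minimum at the reactant end of the path at B3LYP-D3(BJ)/def2-SVP in the gas phase that comes to 84.6 kcal/mol. Right beside it I set a barrier in electronic energy above the minimum at the reactant end of the path at ωB97M-V/def2-TZVP//B3LYP-D3(BJ)/def2-SVP in the gas phase that comes to 82.3 kcal/mol.

Now I watch N8-C7, the bond that breaks, and N6-C7, the new bond on N6. Then, on the computed path, 98% into the stretch of the path in which the bonds change, the electronic energy at B3LYP-D3(BJ)/def2-SVP in the gas phase stands at 50.2 kcal/mol above the minimum at the reactant end of the path; N8-C5 is 1.44 Å long (bond order 0.98), N6-C7 is 1.39 Å long (1.07), N8-C7 is 2.12 Å long (0.11). The point at 98% of that stretch is not the path's end: its energy stands 21.2 kcal/mol above the minimum at the product end of the path. The calculation puts the whole step at a reaction energy in electronic energy between the minima at the two ends of the path at B3LYP-D3(BJ)/def2-SVP in the gas phase that comes to 29.0 kcal/mol.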